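Study note on one fragmentation step. What the forecaster could see: the drawn structures, the bonds that change, the level and the medium. What it could not see: any number from the calculation.

The reaction as drawn is `C[CH:4](C)[NH:3][C:1](N)(N)[CH3:5]>>C[C:4](C)=[NH+:3][C-:1](N)N.[CH4:5]`. Reading the left side: C1 carries two amino groups, the methyl carbon C5 and the nitrogen N3. N3 is joined to C4, the methine carbon of an isopropyl group, and C4 bears H4. Reading the right side: methane has left, built from C5 and H4, and the remainder has a positive nitrogen next to a negative C1. C1 keeps both amino groups, C4 keeps its two methyl groups, and N3 stays between C1 and C4. So C5-H4 forms, C1-C5 breaks and C4-H4 breaks, all in the same step.

The forecaster thought a hydrogen moving between two carbons would be a hard transfer. It reasoned that neither carbon would be a good partner for that hydrogen. It thought C5 would have to take up H4 while still partly bound to C1. The forecaster judged that the two amino groups and N3 would help only in part. It expected the products to lie high in energy, since a charge-separated species would form beside methane. The forecaster concluded that the transition state should be late, and that it should resemble the products. It expected the barrier to reflect the awkward geometry and the poor partners and the costly products. The forecaster guessed that H4 would sit nearer C5 than C4 at the saddle point. It expected C4-H4 to be stretched past C5-H4 by then.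

Now the calculation. What follows is electronic energy at ωB97M-V/def2-TZVP on geometries from B3LYP-D3(BJ)/def2-SVP in the gas phase wherever nothing else is named, with each barrier counted from the minimum at the reactant end of the path. The energy balance comes first, with a reaction energy in electronic energy between the minima at the two ends of the path at ωB97M-V/def2-TZVP//B3LYP-D3(BJ)/def2-SVP in the gas phase that comes to 56.1 kcal/mol. The climb itself comes out as a barrier in electronic energy above the minimum at the reactant end of the path at ωB97M-V/def2-TZVP//B3LYP-D3(BJ)/def2-SVP in the gas phase that comes to 79.6 kcal/mol. The blind forecast of 62.0 kcal/mol for the barrier in electronic energy above the minimum at the reactant end of the path at ωB97M-V/def2-TZVP//B3LYP-D3(BJ)/def2-SVP in the gas phase came out 17.6 kcal/mol too low.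

The optimised structure has a single imaginary frequency of 1294i cm-1. Next, the geometry of the moving hydrogen.

On to C5-H4. The path ends with C5-H4 at 1.10 Å at the product end of the path and passes through C5-H4 at 1.48 Å at the transition state. The forecast of 1.35 Å for C5-H4 came out 0.13 Å too short.

The bond that H4 departs from is C4-H4. The path opens with C4-H4 at 1.11 Å at the reactant end of the path and reaches C4-H4 at 1.36 Å at the transition state. The forecast of 1.45 Å for C4-H4 came out 0.09 Å too long, which counts as a hit. But the guess that H4 would sit nearer C5 than C4 at the saddle point does not hold: it is still nearer C4.

That leaves the carbon-carbon bond. For it the calculation has C1-C5 at 1.54 Å at the reactant end of the path and C1-C5 at 2.64 Å at the transition state.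

Now the electronic side. Charges are IAO charges and bond orders are Wiberg bond orders in the IAO basis, at B3LYP-D3(BJ)/def2-SVP. The calculation shows a bond order of 0.45 for C5-H4 at the transition state, a bond order of 0.50 for C4-H4 and a bond order of 0.20 for C1-C5. Beside them stands a bond order of 1.30 for C1-N3.

Next the charges, atom by atom. The methyl carbon goes from C5 with a charge of -0.40 e at the reactant end of the path to C5 with a charge of -0.67 e at the transition state. The migrating atom goes from H4 with a charge of 0.09 e at the reactant end of the path to H4 with a charge of 0.14 e at the transition state. The methine carbon goes from C4 with a charge of 0.03 e at the reactant end of the path to C4 with a charge of -0.06 e at the transition state.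

Then the motion along the path. Of the stretching of the three forming and breaking bonds in the imaginary mode, C5-H4 makes up 53%. Of the stretching of the three forming and breaking bonds in the imaginary mode, C4-H4 makes up 47%. Of the stretching of the three forming and breaking bonds in the imaginary mode, C1-C5 makes up 0%. Along the path C5-H4 and C4-H4 change together.

How far has each bond come? C5-H4 has covered 47% of the way to its product bond order at the transition state. C4-H4 has covered 46% of the way to its product bond order. C1-C5 has covered 80% of the way to its product bond order. On average the three forming and breaking bonds stand at 58% of their change in bond order. The blind forecast that the transition state would be late does not hold: this is a central transition state.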